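I start with what sits on the reacting atoms. In `CC(=O)[CH:6]=[N+:2]=[N-:8]`, C6 carries an acetyl group and one hydrogen, and it is joined to N2, which is joined to N8. In `COC(=O)C[C:3](C)=[CH2:4]`, C3 carries a methyl group and the chain that ends in the ester group. C4 is a bare methylene end.

I write the step down: `CC(=O)[CH:6]=[N+:2]=[N-:8].COC(=O)C[C:3](C)=[CH2:4]>>COC(=O)C[C@@:3]1(C)[N:8]=[N:2][C@H:6](C(C)=O)[CH2:4]1`.

As drawn, from left to right, this step is a 1,3-dipolar cycloaddition of a diazo compound to an alkene.

Two bonds form: C6-C4 and N8-C3. The new ring has five atoms: C6, N2, N8, C3 and C4.

How high should the barrier be? From these structures one would expect the acetyl group on C6 to lower the occupied frontier orbital of the dipole. The forecaster reasoned that this conjugated dipole would be less reactive toward an alkene lacking strong acceptor activation. The ester chain on C3 should raise the barrier a little more.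

And the energy of the whole step? The forecaster reasoned that two new sigma bonds in place of two pi bonds would make the step strongly downhill. It expected part of that gain to be offset by the lost conjugation of the diazo unit, the new quaternary carbon and the new ring.

Now I need numbers, and I fix the convention first. Unless something else is named, an energy here is an electronic energy at ωB97M-V/def2-TZVP on geometries from B3LYP-D3(BJ)/def2-SVP in the gas phase and a barrier is counted from the separated molecules.

I begin with the bare electronic energy. The calculation gives a 19.1 kcal/mol barrier at ωB97M-V/def2-TZVP//B3LYP-D3(BJ)/def2-SVP in the gas phase, in electronic energy, above the separated molecules. For the barrier, the blind forecast of 19.0 kcal/mol for the barrier in electronic energy above the separated molecules at ωB97M-V/def2-TZVP//B3LYP-D3(BJ)/def2-SVP in the gas phase proved 0.1 kcal/mol too low, which counts as a hit.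

I go through the kinds of energy one at a time. Zero-point energy brings a 20.3 kcal/mol barrier at ωB97M-V/def2-TZVP//B3LYP-D3(BJ)/def2-SVP in the gas phase, in electronic energy with zero-point energy, above the separated molecules. Enthalpy brings a 19.8 kcal/mol barrier at ωB97M-V/def2-TZVP//B3LYP-D3(BJ)/def2-SVP in the gas phase, in enthalpy, above the separated molecules. Free energy brings a 33.8 kcal/mol barrier at ωB97M-V/def2-TZVP//B3LYP-D3(BJ)/def2-SVP in the gas phase, in free energy (harmonic, 1 atm), above the separated molecules.

The treatment after Grimme gives each vibration an entropy between that of a harmonic oscillator and that of a free rotor, the softer the vibration the closer to the rotor, while zero-point energy and enthalpy stay harmonic. With it I get a 34.3 kcal/mol barrier at ωB97M-V/def2-TZVP//B3LYP-D3(BJ)/def2-SVP in the gas phase, in free energy (low modes after Grimme, 1 atm), above the separated molecules.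

The standard state is next. I note a 31.9 kcal/mol barrier at ωB97M-V/def2-TZVP//B3LYP-D3(BJ)/def2-SVP in the gas phase, in free energy (harmonic, 1 M), above the separated molecules. With the low modes treated as well, I note a 32.4 kcal/mol barrier at ωB97M-V/def2-TZVP//B3LYP-D3(BJ)/def2-SVP in the gas phase, in free energy (low modes after Grimme, 1 M), above the separated molecules.

Now the zero. So far I have counted from the separated molecules. The two partners also form a complex at the reactant end of the path. From there the calculation has a 23.0 kcal/mol barrier at ωB97M-V/def2-TZVP//B3LYP-D3(BJ)/def2-SVP in the gas phase, in electronic energy, above the complex of the two partners. In free energy, the same zero yields a 28.4 kcal/mol barrier at ωB97M-V/def2-TZVP//B3LYP-D3(BJ)/def2-SVP in the gas phase, in free energy (harmonic, 1 atm), above the complex of the two partners.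

I turn to the level of the geometries, for the distance between the two zeros. Counted from the complex of the two partners the barrier in electronic energy at B3LYP-D3(BJ)/def2-SVP in the gas phase is 5.3 kcal/mol higher than counted from the separated molecules. The depth of the complex is no sharp number here: in a double-zeta basis close partners borrow each other's basis functions, and that lowers both the complex and the transition state by a few kcal/mol against the separated molecules.

Where does the step lead? The path ends with a -28.9 kcal/mol reaction energy at ωB97M-V/def2-TZVP//B3LYP-D3(BJ)/def2-SVP in the gas phase, in electronic energy, between the minima at the two ends of the path. The geometry level has a -20.9 kcal/mol reaction energy at B3LYP-D3(BJ)/def2-SVP in the gas phase, in electronic energy, between the minima at the two ends of the path. I also note a -36.1 kcal/mol reaction energy at ωB97M-V/def2-TZVP//B3LYP-D3(BJ)/def2-SVP in the gas phase, in electronic energy, between the separate, relaxed molecules of the two sides. The blind forecast of -28.0 kcal/mol for the reaction energy in electronic energy between the separate, relaxed molecules of the two sides at ωB97M-V/def2-TZVP//B3LYP-D3(BJ)/def2-SVP in the gas phase proved 8.1 kcal/mol too high.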